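Question: which bonds change, and between which labelled atoms, in the reaction `COC(=O)OC[C@@:5]1([Cl:9])[N:2]=[N:3]1>>COC(=O)OC[C:5][Cl:9].[N:2]#[N:3]`?

Two groups sit on C5 of the reactant `COC(=O)OC[C@@:5]1([Cl:9])[N:2]=[N:3]1`: the chlorine Cl9 and a methylene carbon. The methylene carbon carries the oxygen of a methyl carbonate group. That group has a central carbonyl carbon with two single-bonded oxygens, one joined to the methylene carbon and one joined to a methyl group, and all of its atoms are unlabelled.

The step drawn here, read from left to right, is a loss of dinitrogen from a diazirine to a carbene.

The ring of the reactant has three members: C5, N2 and N3. C5 is the one carbon in this ring and has four single bonds, to N2, to N3, to Cl9 and to the methylene carbon. N2 and N3 are joined to each other by a double bond. Each of them has one further bond, to C5, and neither bears hydrogen. No atom in the drawing carries a formal charge. The left side of the reaction is one molecule, and the right side is two.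

Two bonds break, C5-N2 and C5-N3, and the ring is gone. N2-N3 rises to a triple bond, and N2 and N3 stand apart as the free molecule `N#N`, each bonded to the other alone. In the second product, `COC(=O)OC[C:5][Cl:9]`, C5 bears two bonds, one to Cl9 and one to the methylene carbon, and the methyl carbonate group is drawn as it was.

B3LYP-D3(BJ)/def2-SVP, gas phase, for energies, geometries and harmonic frequencies alike; in this class one molecule passes through the saddle point, and both barriers count from the reactant at its lowest located minimum.

The energy that vibrations keep at absolute zero, the zero-point energy, differs between starting point and saddle point: that difference is added.

This reaction's barrier: 32.0 kcal/mol in electronic energy, 29.6 kcal/mol with zero-point energy; the correction is -2.4 kcal/mol.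

53 reactions of the class are counted: their median correction is -2.0 kcal/mol, and four of five run from -2.4 kcal/mol to -1.7 kcal/mol.

Taking 2.0 kcal/mol off the electronic barrier of each of these reactions gave the one with zero-point energy to within 0.4 kcal/mol in at least four cases in five: the margin to keep.

32.0 kcal/mol less 2.0 kcal/mol leaves 30.0 kcal/mol; computed: 29.6 kcal/mol; the gap, 0.4 kcal/mol, lies inside the margin.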